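Look first at what stands on the reacting atoms. In `c1ccc([C:8]#[N+:7][S-:5])cc1`, a phenyl ring stands on C8, C8 is joined to N7, and N7 is joined to S5; the drawing puts the formal negative charge on S5 and the formal positive charge on N7. In `Fc1cccc([C:3]#[CH:2])c1`, the two alkyne carbons differ: C3 bears a phenyl ring with a fluorine at its meta position, and C2 bears a hydrogen.

What has to be known next is which end meets which carbon. S5 and C8 are the two ends that can bond, and each alkyne carbon can take either of them, so two pairings exist. Each pairing uses the same two starting molecules and makes one new carbon-carbon bond and one new carbon-sulfur bond. One of them is `c1ccc([C:8]#[N+:7][S-:5])cc1.Fc1cccc([C:3]#[CH:2])c1>>Fc1cccc(-[c:3]2[s:5][n:7][c:8](-c3ccccc3)[cH:2]2)c1`, the substituted carbon at sulfur path, with new bonds C8-C2 and S5-C3. The other is `c1ccc([C:8]#[N+:7][S-:5])cc1.Fc1cccc([C:3]#[CH:2])c1>>Fc1cccc(-[c:3]2[c:8](-c3ccccc3)[n:7][s:5][cH:2]2)c1`, the substituted carbon at carbon path, with new bonds C8-C3 and S5-C2. Either way the product holds a five-membered ring of sulfur, nitrogen and three carbons. In `Fc1cccc(-[c:3]2[cH:2][c:8](-c3ccccc3)[n:7][s:5]2)c1`, C2 stands between the two aryl-bearing carbons; in `Fc1cccc(-[c:3]2[cH:2][s:5][n:7][c:8]2-c2ccccc2)c1`, C3 and C8 are joined directly and each carries an aryl ring.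

The drawing gives no energy. What could be guessed from it alone? The forecaster reasoned that the new carbon-carbon bond would be the tighter of the two contacts. It expected that joining C3 to C8 would press the two aryl rings against each other, and that joining C2 to C8 would spare them. The forecaster thought that sulfur would reach C3 across a longer forming bond and would tolerate the aryl ring there. C2 should carry the larger coefficient in the empty orbital of the alkyne, and C3 should be the carbon best stabilized by its aryl ring. The forecaster expected that the substituted carbon at sulfur path would have the lower barrier, and it guessed a size for the gap.

Unless the sentence names something else, read every energy as electronic energy at ωB97M-V/def2-TZVP on geometries from B3LYP-D3(BJ)/def2-SVP in the gas phase and every barrier as measured from the separated molecules. On the ordering of the two barriers, the blind forecast that the substituted carbon at sulfur path would have the lower barrier does not hold: the barrier in electronic energy above the separated molecules at ωB97M-V/def2-TZVP//B3LYP-D3(BJ)/def2-SVP in the gas phase on the substituted carbon at carbon path, 8.9 kcal/mol, is lower than that on the substituted carbon at sulfur path, 11.5 kcal/mol. The blind forecast of 2.0 kcal/mol for the gap by which the substituted carbon at sulfur path would lie below the other, both barriers taken in electronic energy above the separated molecules at ωB97M-V/def2-TZVP//B3LYP-D3(BJ)/def2-SVP in the gas phase, came out 4.6 kcal/mol too large.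

How large is the gap, stated directly? The barrier in electronic energy above the separated molecules at ωB97M-V/def2-TZVP//B3LYP-D3(BJ)/def2-SVP in the gas phase of the substituted carbon at sulfur path lies 2.6 kcal/mol above that of the substituted carbon at carbon path. The substituted carbon at carbon path is favoured over the substituted carbon at sulfur path, of the paths computed.

A sceptic then asks whether the energies at the level of the geometries give the same ordering. The barrier in electronic energy above the separated molecules at B3LYP-D3(BJ)/def2-SVP in the gas phase on the substituted carbon at sulfur path, 6.7 kcal/mol, is higher than that on the substituted carbon at carbon path, 5.1 kcal/mol. And do the two product sides differ in energy? The reaction energy in electronic energy between the separate, relaxed molecules of the two sides at ωB97M-V/def2-TZVP//B3LYP-D3(BJ)/def2-SVP in the gas phase on the substituted carbon at carbon path, -85.3 kcal/mol, and that on the substituted carbon at sulfur path, -86.2 kcal/mol, are about the same.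

Now the transition states themselves, where the two pairings part. Charges are IAO charges and bond orders are Wiberg bond orders in the IAO basis, at B3LYP-D3(BJ)/def2-SVP. How far have the new bonds come? The transition state is early in both paths. For the pairing of C8 with C2, C8-C2 stands at 21% of its change in bond order at the transition state of the substituted carbon at sulfur path, and S5-C3 stands at 14% of its change in bond order. For the rival pairing, C8-C3 stands at 17% of its change in bond order at the transition state of the substituted carbon at carbon path, and S5-C2 stands at 27% of its change in bond order.

Where does the charge stand at these two saddle points? Begin with the carbon that bears the phenyl ring: the charge on C8 at the transition state of the substituted carbon at carbon path, 0.13 e, and that at the transition state of the substituted carbon at sulfur path, 0.11 e, are about the same. Next come the alkyne carbons. The substituted carbon at sulfur path shows -0.24 e on C2 at the transition state of the substituted carbon at sulfur path and -0.01 e on C3. The substituted carbon at carbon path shows -0.09 e on C3 at the transition state of the substituted carbon at carbon path and -0.21 e on C2. Then the sulfur atom: the charge on S5 at the transition state of the substituted carbon at carbon path, 0.08 e, is more positive than that at the transition state of the substituted carbon at sulfur path, 0.03 e.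

Does the charge on S5 go along with the barrier here?

In this pair the lower barrier in electronic energy above the separated molecules at ωB97M-V/def2-TZVP//B3LYP-D3(BJ)/def2-SVP in the gas phase goes with the more positive charge on S5 at the transition state.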